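`C[O:2][CH3:1].N[CH:4]=[CH2:9]`

C1-C9, O2-C4 and C1-O2 are the bonds to be made and broken in `C[O:2][CH3:1].N[CH:4]=[CH2:9]>>C[O:2][CH:4](N)[CH2:9][CH3:1]`. The steps of one class all share one pattern of changing bonds between the same elements; in this step a carbon-carbon bond forms, a carbon-oxygen bond forms, a carbon-oxygen bond breaks and a carbon-carbon double bond becomes a single bond; the members are steps that start from two molecules, taken from a public data set and computed anew. Of a structure only the changing bonds, and which of them have an atom in common, decide on membership; 10 non-hydrogen atoms is the largest member's size.

What are the two molecules? One is dimethyl ether, whose oxygen O2 carries two methyl groups; the methyl carbon C1, with its three hydrogens, is the one that reacts. The other is aminoethene, a two-carbon alkene. Its carbon C4 bears the amino group and one hydrogen, and its carbon C9 is a methylene end with two hydrogens.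

What happens at the ether? C1-O2 breaks, and the ether comes apart into the methyl group C1 and a methoxy group around O2.

Where do the two parts go? C1-C9 forms, which puts the methyl group on the methylene end. O2-C4 forms, which puts the methoxy group on the carbon with the amino group. C4-C9 drops to a single bond. At the saddle point the reacting atoms form a ring of four atoms.

What is new in the product? C4 is now a saturated carbon bearing the amino group, the methoxy group, one hydrogen and an ethyl group made of C9 and C1.

Both barriers are electronic energies in the gas phase, counted from the separated molecules, on geometries from B3LYP-D3(BJ)/def2-SVP. +7.2 kcal/mol: by so much this step's barrier moves from B3LYP-D3(BJ)/def2-SVP, 74.9 kcal/mol, to ωB97M-V/def2-TZVP, 82.1 kcal/mol. The 179 steps of its class computed alike show +5.3 kcal/mol in the median for that change, eight of ten between +2.7 kcal/mol and +9.2 kcal/mol: this step lies inside that span. The barrier at ωB97M-V/def2-TZVP of a next step computed alike is estimated by its barrier at B3LYP-D3(BJ)/def2-SVP with the class's median added, give or take 3.9 kcal/mol: eight of ten or more of the counted steps lay inside. With nothing added this step's barriers at B3LYP-D3(BJ)/def2-SVP and at ωB97M-V/def2-TZVP lie 7.2 kcal/mol apart; the class's median added gives a sum of 80.2 kcal/mol, 1.9 kcal/mol away: within the allowance. The 179 steps counted include this step.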